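How much does it cost to open the ring in `CO[C:9]1=[N:6][C@H:4](c2cccc(C(F)(F)F)c2)[CH2:3]1>>CO[C:9](/[N:6]=[CH:4]/c1cccc(C(F)(F)F)c1)=[CH2:3]`, and how far does that number depend on the level of theory?

Let us begin with the bonds. One bond breaks, C3-C4, the ring bond between the methylene carbon C3 and C4, the carbon that carries the benzene ring with its trifluoromethyl group. C3-C9 rises to a double bond, and so does N6-C4, while C9-N6, the double bond of the four-membered ring, drops to a single bond. The methoxy group stays on C9 throughout. As drawn, from left to right, this step is a four-electron ring opening of a 1-azetine.

The saddle point and the minima on both sides were optimised at B3LYP-D3(BJ)/def2-SVP, and every other level is a single point on those geometries. So two questions stand open. How high is the saddle point at the level of the geometry? And what does each other level give for this same saddle point?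

For what comes next, energies are given in electronic energy at B3LYP-D3(BJ)/def2-SVP in the gas phase, unless something else is named, and a barrier is counted from the reactant at its lowest located minimum. The ring opening faces a barrier in electronic energy above the reactant at its lowest located minimum at B3LYP-D3(BJ)/def2-SVP in the gas phase that comes to 29.1 kcal/mol. A first single point gives a barrier in electronic energy above the reactant at its lowest located minimum at B3LYP/def2-SVP//B3LYP-D3(BJ)/def2-SVP in the gas phase that comes to 29.1 kcal/mol. The second brings a barrier in electronic energy above the reactant at its lowest located minimum at B3LYP-D3(BJ)/def2-TZVP//B3LYP-D3(BJ)/def2-SVP in the gas phase that comes to 28.1 kcal/mol. The third yields a barrier in electronic energy above the reactant at its lowest located minimum at M06-2X/def2-TZVP//B3LYP-D3(BJ)/def2-SVP in the gas phase that comes to 33.7 kcal/mol. The fourth and last comes out with a barrier in electronic energy above the reactant at its lowest located minimum at ωB97X-D/def2-TZVP//B3LYP-D3(BJ)/def2-SVP in the gas phase that comes to 35.1 kcal/mol.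

Now look at the open product, with its two double bonds, C3-C9 and N6-C4. Going from the ring to this product, the step has a reaction energy of -5.5 kcal/mol in electronic energy between the separate, relaxed molecules of the two sides at B3LYP-D3(BJ)/def2-SVP in the gas phase. The first single point has a reaction energy of -6.1 kcal/mol in electronic energy between the separate, relaxed molecules of the two sides at B3LYP/def2-SVP//B3LYP-D3(BJ)/def2-SVP in the gas phase. Next stands a reaction energy of -6.0 kcal/mol in electronic energy between the separate, relaxed molecules of the two sides at B3LYP-D3(BJ)/def2-TZVP//B3LYP-D3(BJ)/def2-SVP in the gas phase. The third single point gives a reaction energy of -1.1 kcal/mol in electronic energy between the separate, relaxed molecules of the two sides at M06-2X/def2-TZVP//B3LYP-D3(BJ)/def2-SVP in the gas phase. The fourth gives a reaction energy of 1.7 kcal/mol in electronic energy between the separate, relaxed molecules of the two sides at ωB97X-D/def2-TZVP//B3LYP-D3(BJ)/def2-SVP in the gas phase.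

How far does each barrier stand from the one at the level of the geometry? Taking the levels in the same order, set against B3LYP-D3(BJ)/def2-SVP, B3LYP/def2-SVP//B3LYP-D3(BJ)/def2-SVP moves the barrier, counted from the reactant at its lowest located minimum, by 0.1 kcal/mol, which counts as about the same, both in electronic energy in the gas phase. Next, set against B3LYP-D3(BJ)/def2-SVP, B3LYP-D3(BJ)/def2-TZVP//B3LYP-D3(BJ)/def2-SVP lowers the barrier, counted from the reactant at its lowest located minimum, by 1.1 kcal/mol, both in electronic energy in the gas phase. Then, set against B3LYP-D3(BJ)/def2-SVP, M06-2X/def2-TZVP//B3LYP-D3(BJ)/def2-SVP raises the barrier, counted from the reactant at its lowest located minimum, by 4.6 kcal/mol, both in electronic energy in the gas phase. Finally, set against B3LYP-D3(BJ)/def2-SVP, ωB97X-D/def2-TZVP//B3LYP-D3(BJ)/def2-SVP raises the barrier, counted from the reactant at its lowest located minimum, by 5.9 kcal/mol, both in electronic energy in the gas phase.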